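The reacting atoms of `COC(=O)C[C:3]#[C:9][CH2:6][O:8][CH:4]=[CH2:2]` lie in one chain, and the groups along it can be read straight off the drawing. At one end stands a vinyl group: its methylene end C2 is double-bonded to C4, and C4 bears one hydrogen and the oxygen O8. O8 is an ether oxygen, and its other bond runs to the methylene carbon C6. C6 is attached to C9, one carbon of the triple bond C9-C3. C9 carries nothing beyond C6 and C3. C3 bears a methylene group that links it to a methyl ester, so the ester group stands outside the reacting chain, one carbon away from C3. The reaction as drawn is `COC(=O)C[C:3]#[C:9][CH2:6][O:8][CH:4]=[CH2:2]>>COC(=O)C[C:3]([CH2:2][CH:4]=[O:8])=[C:9]=[CH2:6]`. As drawn, from left to right, this step is a propargyl Claisen-type [3,3]-sigmatropic rearrangement to an allene.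

The new bond joins the two ends of the chain: C2-C3 forms, linking the vinyl methylene to the alkyne carbon with the ester arm. O8-C6 breaks, which cuts the ether link. C4-O8 rises to a double bond, and C2-C4 drops to a single bond. C6-C9 rises to a double bond, and C9-C3 drops to a double bond. At the saddle point the reacting atoms C2, C4, O8, C6, C9 and C3 form a ring of six atoms. The product `[CH2:6]=[C:9]=[C:3]([CH2:2][CH:4]=[O:8])CC(=O)OC` has an aldehyde group at C4, with O8 as its oxygen, and C3 now bears the methylene C2 of that arm along with the ester arm. C3, C9 and C6 make up the new allene, with C6 as its methylene end.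

Geometries from B3LYP-D3(BJ)/def2-SVP; on them electronic energies in the gas phase, barriers from the reactant at its lowest located minimum. From B3LYP/def2-SVP to B3LYP-D3(BJ)/def2-SVP this step's barrier goes from 31.3 kcal/mol to 27.2 kcal/mol: by -4.1 kcal/mol. In its class, 112 steps computed alike, the same change comes to -2.3 kcal/mol in the median and to between -3.9 kcal/mol and -1.1 kcal/mol in eight of ten: this step lies under the lower end of that span. For a next step of this class computed alike: add the class's median to the barrier at B3LYP/def2-SVP and allow for 1.6 kcal/mol: so near the sum came to the barrier at B3LYP-D3(BJ)/def2-SVP in eight of ten or more of these steps. This step's own sum, 29.0 kcal/mol, misses its barrier at B3LYP-D3(BJ)/def2-SVP by 1.8 kcal/mol: more than the allowance.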